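The question is which bonds are made and broken in the step `CC(=O)[N-:5]/[N+:1](C)=[N:4]/C.FC(F)(F)[C:9]#[CH:3]>>CC(=O)[N:5]1[N:1](C)[N:4](C)[CH:3]=[C:9]1C(F)(F)F`, and what barrier the step has. The step drawn here, read from left to right, is a 1,3-dipolar cycloaddition of an azimine to an alkyne.

Two bonds have to be made, N4-C3 and N5-C9, and each joins an end of the nitrogen chain to a carbon of the alkyne. Neither molecule has a bond that breaks outright. N4-N1 drops to a single bond. C3-C9 is a triple bond in the alkyne and a double bond in the product.

The azimine is an open chain of three nitrogen atoms, N5, N1 and N4. N1 is the middle atom: it bears a methyl group and the formal positive charge, and it is joined to N4 by a double bond and to N5 by a single bond. N5 bears the formal negative charge and an acetyl group, whose carbonyl carbon is bonded directly to N5. N4 bears a methyl group. The alkyne is a three-carbon molecule: C3 is its terminal carbon and bears one hydrogen, and C9 bears a trifluoromethyl group. N4-C3 links the methyl-bearing end of the chain to the hydrogen-bearing carbon, and N5-C9 links the acetyl-bearing end to the carbon with the trifluoromethyl group. At the saddle point the reacting atoms make up a ring of five atoms.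

New in the product is a neutral five-membered ring of N5, N1, N4, C3 and C9, in which the formal charges of the azimine are gone.

The geometries come from B3LYP-D3(BJ)/def2-SVP; the barriers, electronic energies in the gas phase, count from the separated molecules. At B3LYP/def2-SVP this step's barrier is 11.5 kcal/mol, at B3LYP-D3(BJ)/def2-SVP 3.4 kcal/mol: a move by -8.1 kcal/mol. Among the 255 steps of its class computed alike the median move is -8.8 kcal/mol; between -10.2 kcal/mol and -7.4 kcal/mol lie eight of ten: this step lies inside that span. For a next step of this class computed alike: add the class's median to the barrier at B3LYP/def2-SVP and allow for 1.4 kcal/mol: so near the sum came to the barrier at B3LYP-D3(BJ)/def2-SVP in eight of ten or more of these steps. This step's own sum, 2.7 kcal/mol, misses its barrier at B3LYP-D3(BJ)/def2-SVP by 0.7 kcal/mol: within the allowance.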